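Notes to self on one step, so I can come back to it later.

The forecaster saw the structures, the bonds that change, the level and the medium. It saw no number of the calculation: no energy, no distance, no bond order.

The drawing is my starting point too: `CCO[C@@H](C)[CH:7]=[O+:2][BH3-:3]>>CCO[C@@H](C)[CH2:7][O:2][BH2:3]`.

As drawn, from left to right, this step is a hydride shift from boron to carbon in the Lewis adduct of a borane and a carbonyl compound.

Reading the left side: O2 carries a formal positive charge and has a double bond to C7 and a single bond to B3. B3 carries a formal negative charge and holds H3 and two further hydrogens. C7 has one hydrogen of its own and is joined to a stereocentre that bears a methyl group and an ethoxy group. Reading the right side: the former H3 is bonded to C7, O2 links C7 to B3 through two single bonds, and neither O2 nor B3 has a formal charge. So H3-C7 forms, B3-H3 breaks and C7-O2 drops to a single bond. The stereocentre and its two groups are drawn alike on both sides.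

The forecaster reasoned that the positive charge on O2 would pull electron density from C7. It reasoned that C7 would then be a good hydride acceptor. It expected B3 to be a willing hydride donor on account of its negative formal charge. The forecaster thought that charge-driven bonding would make the shift facile. It expected the zero-point correction to lower the barrier slightly. It guessed one distance for each bond of the hydride move at the transition state, with B3-H3 stretched and H3-C7 forming. It expected a transition state lying central between reactant and product.

Now the calculation, beginning with geometry. The bond that has to go comes in at a B3-H3 distance of 1.22 Å at the reactant end of the path. The optimised saddle point has a B3-H3 distance of 1.25 Å at the transition state. The forecast of 1.35 Å for B3-H3 came out 0.10 Å too long, which counts as a hit.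

Then the bond that has to form. The path ends with an H3-C7 distance of 1.10 Å at the product end of the path. In the saddle-point structure the calculation has an H3-C7 distance of 2.05 Å at the transition state. The forecast of 1.45 Å for H3-C7 came out 0.60 Å too short.

Distances are one view of the saddle point, and bond orders are another. The charges are IAO charges and the bond orders are of Wiberg's kind, in the IAO basis, at B3LYP-D3(BJ)/def2-SVP. How far has each bond come at the saddle point? The two bonds of the hydride move stand at H3-C7 with a bond order of 0.07 at the transition state and B3-H3 with a bond order of 0.86. The two bonds around O2 stand at C7-O2 with a bond order of 1.51 and B3-O2 with a bond order of 0.57. Progress puts the changes on a common scale: H3-C7 has made 8% of its change in bond order, and B3-H3 has made 13% of its change in bond order. Putting those two bonds next to each other, B3-H3 and H3-C7 are about equally far along at the transition state. For the pair, on average the two forming and breaking bonds stand at 10% of their change in bond order at the transition state. The path runs in one stage. The blind forecast that the transition state would be central does not hold: the transition state is early.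

Energies are what remain. For them, barriers are counted from the reactant at its lowest located minimum; unless something else is named they are given in electronic energy with zero-point energy, in the gas phase, at ωB97M-V/def2-TZVP//B3LYP-D3(BJ)/def2-SVP. For the step as a whole the calculation has a reaction energy of -36.2 kcal/mol in electronic energy with zero-point energy between the separate, relaxed molecules of the two sides at ωB97M-V/def2-TZVP//B3LYP-D3(BJ)/def2-SVP in the gas phase. Two continuum cases come next. Going from the gas phase to the SMD (solvation model based on density) continuum model of acetonitrile at B3LYP-D3(BJ)/def2-SVP, in electronic energy, raises the barrier, counted from the reactant at its lowest located minimum, by 3.1 kcal/mol. Likewise, going from the gas phase to the SMD (solvation model based on density) continuum model of toluene at B3LYP-D3(BJ)/def2-SVP, in electronic energy, raises the barrier, counted from the reactant at its lowest located minimum, by 1.6 kcal/mol. That leaves the height of the saddle point itself. With the saddle point and the minima on both sides kept as optimised at B3LYP-D3(BJ)/def2-SVP, the barrier in electronic energy with zero-point energy above the reactant at its lowest located minimum in the gas phase comes to 15.3 kcal/mol at B3LYP-D3(BJ)/def2-SVP, 16.3 kcal/mol at B3LYP/6-31G(d), 14.0 kcal/mol at PBE0-D3(BJ)/def2-SVP, 14.1 kcal/mol at ωB97X-D/6-311+G(d,p) and 14.2 kcal/mol at ωB97M-V/def2-TZVP. The blind forecast of 11.0 kcal/mol for the barrier in electronic energy with zero-point energy above the reactant at its lowest located minimum at ωB97M-V/def2-TZVP//B3LYP-D3(BJ)/def2-SVP in the gas phase came out 3.2 kcal/mol too low.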